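Question: for the step `C[CH2:1][OH:5].C/[N:7]=[CH:8]/C1CCC1>>C[CH:1]=[O:5].C[NH:7][CH2:8]C1CCC1`, what barrier and what reaction energy does each of five levels of theory give, and how far does each barrier stand from the one at the level of the optimised structures?

H1-C8 and H5-N7 have to form, while H1-C1 and O5-H5 have to break. C1-O5 rises to a double bond and C8-N7 drops to a single bond. H1 passes from carbon C1 to carbon C8, and H5 passes from oxygen O5 to nitrogen N7. In this way `CCO` ends as `CC=O` and `C/[N:7]=[CH:8]/C1CCC1` ends as `C[NH:7][CH2:8]C1CCC1`. The four-membered carbon ring stays attached to C8, and none of its bonds has to form or break. As drawn, from left to right, this step is an uncatalysed transfer of two hydrogens from an alcohol to an imine.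

The saddle point and the minima on both sides were optimised at B3LYP-D3(BJ)/def2-SVP, and each further level is a single point on those structures. Three questions are open. How high is the barrier at each level? What reaction energy does each level give? How far does each further level stand from the level of the optimised structures? What follows is electronic energy at B3LYP-D3(BJ)/def2-SVP in the gas phase, with each barrier counted from the separated molecules, wherever nothing else is named.

The reference for this saddle point is an 18.5 kcal/mol barrier at B3LYP-D3(BJ)/def2-SVP in the gas phase, in electronic energy, above the separated molecules. The single points come in turn, one functional and then the other, and one basis set and then the other within each. The opening single point has a 26.5 kcal/mol barrier at B3LYP/6-31G(d)//B3LYP-D3(BJ)/def2-SVP in the gas phase, in electronic energy, above the separated molecules. The second carries a 23.1 kcal/mol barrier at B3LYP-D3(BJ)/def2-TZVP//B3LYP-D3(BJ)/def2-SVP in the gas phase, in electronic energy, above the separated molecules. Third comes a 17.1 kcal/mol barrier at PBE0-D3(BJ)/def2-SVP//B3LYP-D3(BJ)/def2-SVP in the gas phase, in electronic energy, above the separated molecules. The fourth brings a 20.9 kcal/mol barrier at PBE0-D3(BJ)/def2-TZVP//B3LYP-D3(BJ)/def2-SVP in the gas phase, in electronic energy, above the separated molecules.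

Now the two ends of the step, taken in the same sequence. The reference level yields a reaction energy of -5.4 kcal/mol at B3LYP-D3(BJ)/def2-SVP in the gas phase, in electronic energy, between the separate, relaxed molecules of the two sides. The opening single point has a reaction energy of -5.4 kcal/mol at B3LYP/6-31G(d)//B3LYP-D3(BJ)/def2-SVP in the gas phase, in electronic energy, between the separate, relaxed molecules of the two sides. The second carries a reaction energy of -4.0 kcal/mol at B3LYP-D3(BJ)/def2-TZVP//B3LYP-D3(BJ)/def2-SVP in the gas phase, in electronic energy, between the separate, relaxed molecules of the two sides. Third comes a reaction energy of -5.7 kcal/mol at PBE0-D3(BJ)/def2-SVP//B3LYP-D3(BJ)/def2-SVP in the gas phase, in electronic energy, between the separate, relaxed molecules of the two sides. The fourth brings a reaction energy of -4.3 kcal/mol at PBE0-D3(BJ)/def2-TZVP//B3LYP-D3(BJ)/def2-SVP in the gas phase, in electronic energy, between the separate, relaxed molecules of the two sides.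

That leaves the shifts of the barrier, level by level. For the opening single point, going from B3LYP-D3(BJ)/def2-SVP to B3LYP/6-31G(d)//B3LYP-D3(BJ)/def2-SVP, in electronic energy in the gas phase, raises the barrier, counted from the separated molecules, by 8.0 kcal/mol. For the second, going from B3LYP-D3(BJ)/def2-SVP to B3LYP-D3(BJ)/def2-TZVP//B3LYP-D3(BJ)/def2-SVP, in electronic energy in the gas phase, raises the barrier, counted from the separated molecules, by 4.6 kcal/mol. For the third, going from B3LYP-D3(BJ)/def2-SVP to PBE0-D3(BJ)/def2-SVP//B3LYP-D3(BJ)/def2-SVP, in electronic energy in the gas phase, lowers the barrier, counted from the separated molecules, by 1.4 kcal/mol. For the fourth, going from B3LYP-D3(BJ)/def2-SVP to PBE0-D3(BJ)/def2-TZVP//B3LYP-D3(BJ)/def2-SVP, in electronic energy in the gas phase, raises the barrier, counted from the separated molecules, by 2.4 kcal/mol.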